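We start at the board with the reaction as drawn: `C[N+:6](=[CH2:3])[N-:1]C(=O)C(F)(F)F.CNC(=O)[CH:8]=[CH2:9]>>CNC(=O)[C@H:8]1[CH2:3][N:6](C)[N:1](C(=O)C(F)(F)F)[CH2:9]1`. Let us read the left partner atom by atom. C3 is a methylene end, double-bonded to N6. N6 is the middle atom of the dipole: it carries a methyl group and the formal positive charge. N1, joined to N6, carries the formal negative charge and a trifluoroacetyl group. Now the right partner. C8 carries the methylcarbamoyl group and one hydrogen, and it is double-bonded to C9, a methylene end.

The step drawn here, read from left to right, is a 1,3-dipolar cycloaddition of an azomethine imine to an alkene.

The drawing pairs C3 with C8 and N1 with C9. Two bonds form, C3-C8 and N1-C9. C3-N6 drops to a single bond, and C8-C9 drops to a single bond. Going round the new ring, we read C8, C3, N6, N1, C9. The ring in the product has five members. N6 keeps its methyl group, N1 keeps its trifluoroacetyl group, and C8 keeps its methylcarbamoyl group. The transition state we follow here is endo, with the carbonyl of the methylcarbamoyl group s-cis to the C8-C9 double bond.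

We need two conventions on the board. For the energies, energies are given in electronic energy at B3LYP-D3(BJ)/def2-SVP in the gas phase and a barrier is counted from the complex of the two partners, unless something else is named. For the bonds, by bond order is meant the Wiberg bond order in the IAO basis, by charge the IAO charge.

Now we walk the path, with our eyes on the pairs C3, C8 and N1, C9: at 2% of the stretch of the path in which the bonds change, the electronic energy at B3LYP-D3(BJ)/def2-SVP in the gas phase is 1.5 kcal/mol above the complex of the two partners, with C3-C8 at 2.83 Å (bond order 0.06), N1-C9 at 2.52 Å (0.10).

Where does the transition state lie? The transition state comes at 46% of the stretch of the path in which the bonds change.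

How far have the bond changes come at the transition state? Judged by how far the bond changes have come at the transition state, 32% on average (under 40% early, over 60% late), the transition state is early; the per cent of the stretch says where it lies on the way, which is another measure.

Which of the two new bonds has come further there? At the transition state, N1-C9 and C3-C8 are about equally far along.

How high is the barrier? The calculation puts the climb to this transition state at a 6.0 kcal/mol barrier above the complex of the two partners, in electronic energy at B3LYP-D3(BJ)/def2-SVP in the gas phase. Beside it stands a 9.9 kcal/mol barrier above the complex of the two partners, in electronic energy at ωB97M-V/def2-TZVP//B3LYP-D3(BJ)/def2-SVP in the gas phase.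

And do C3-C8 and N1-C9 change together or one after the other? Along the path N1-C9 and C3-C8 change together. The path runs in one stage.

We turn once more to C3-C8 and N1-C9, now as the two new ring bonds: at 97% of the stretch of the path in which the bonds change, the electronic energy at B3LYP-D3(BJ)/def2-SVP in the gas phase is 25.4 kcal/mol below the complex of the two partners, with C3-C8 at 1.64 Å (bond order 0.91), N1-C9 at 1.62 Å (0.88). The point at 97% of that stretch is not the path's end: its energy stands 9.5 kcal/mol above the minimum at the product end of the path. The step has a -34.9 kcal/mol reaction energy between the minima at the two ends of the path, in electronic energy at B3LYP-D3(BJ)/def2-SVP in the gas phase.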